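The cyanomethyl member: `[N-:5]=[N+:4]=[O:3].C/[CH:7]=[CH:2]\CC#N>>C[C@H:7]1[O:3][N:4]=[N:5][C@H:2]1CC#N`

The tert-butoxy member: `[N-:5]=[N+:4]=[O:3].CC(C)(C)O/[CH:2]=[CH:7]\C>>CC(C)(C)O[C@@H:2]1[N:5]=[N:4][O:3][C@@H:7]1C`

Read from left to right, both reactions drawn here are of one class: each is a 1,3-dipolar cycloaddition of nitrous oxide to an alkene.

The single change between the two structures is the group on C2: the cyanomethyl member has a cyanomethyl group there, bound through its methylene carbon, and the tert-butoxy member has a tert-butoxy group, bound through its ether oxygen. That group sits directly on a reacting atom, one that gains a new bond. The molecule common to both reactions is nitrous oxide, a chain of three atoms with O3 at one end, N5 at the other and N4 between them, drawn with a positive formal charge on N4 and a negative one on N5. Each alkene has its double bond between C2 and C7, with a methyl group on C7 drawn cis to the group on C2. Two bonds form, O3-C7 and N5-C2, and neither reaction has a bond that breaks. C7-C2 drops to a single bond, and so does O3-N4. Each product is a neutral five-membered ring of O3, N4, N5, C2 and C7. C2 and C7 are stereocentres in it, with the methyl group on C7 and the varied group on C2.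

A gap is called only where it is larger than 1.0 kcal/mol; all barriers here come from one level, B3LYP-D3(BJ)/def2-SVP, in the gas phase; both kinds of energy are computed on one set of geometries, optimised at B3LYP-D3(BJ)/def2-SVP, with the harmonic frequencies from there; the zero of both barriers is the separated molecules; 298.15 K and 1 atm, ideal gas, are the conditions of the free energies; from two separated molecules a barrier in free energy also counts the free motion that is lost when the two move as one at the saddle point, which the electronic energy leaves out.

In electronic energy, the cyanomethyl member has a barrier of 22.3 kcal/mol and the tert-butoxy member one of 24.3 kcal/mol: the two lie 2.0 kcal/mol apart, and the cyanomethyl member has the lower barrier.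

The barriers in free energy are 34.6 kcal/mol for the cyanomethyl member and 36.9 kcal/mol for the tert-butoxy member: the two lie 2.3 kcal/mol apart, and the cyanomethyl member has the lower barrier.

The cyanomethyl member's barrier moves by +12.3 kcal/mol from electronic energy to free energy, the tert-butoxy member's by +12.6 kcal/mol: the gap (the tert-butoxy member's barrier less the cyanomethyl member's) goes from +2.0 kcal/mol to +2.3 kcal/mol and so moves by 0.3 kcal/mol.

With 214 pairs of 201 reactions of this class counted, barriers move by 12.1 kcal/mol in the median, gaps by 0.3 kcal/mol, each taken without its sign; in eight of ten pairs the gap moves by 0.7 kcal/mol at most; 120 of the pairs have a gap that is called in electronic energy: in free energy the order is kept in 103 of these, turned round in none and too close to call in 17; this pair is among those counted.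

With a further pair of the class in view, carry the gap over from electronic energy to free energy unchanged and allow 0.7 kcal/mol, which covers eight cases of ten; a single barrier is another matter: its median move, 12.1 kcal/mol, is at least twice the gap's, 0.3 kcal/mol; the 0.7 kcal/mol comes from the spread of the gaps' moves and says nothing of the error of the harmonic treatment.

This pair's gap moves by 0.3 kcal/mol, within the allowance of 0.7 kcal/mol; the cyanomethyl member has the lower barrier in electronic energy and in free energy alike: the order holds.

How often such an estimate holds was counted on some computed cases of the class; for further cases it may hold less often.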